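I start from the drawing: `Clc1ccc([C:4]#[N+:8][S-:1])cc1.CS[C:9]#[CH:2]>>CS[c:9]1[c:4](-c2ccc(Cl)cc2)[n:8][s:1][cH:2]1`. On the left stands a chain of three atoms, C4, N8 and S1. C4 carries a para-chlorophenyl ring, with the chlorine on the ring carbon opposite C4. C4-N8 is drawn as a triple bond. N8 has the formal positive charge, and S1, at the open end of the chain, has the formal negative charge and nothing else attached. The other partner, `[CH:2]#[C:9]SC`, is a terminal alkyne: C9 carries the methylthio group through its sulfur, C2 carries a hydrogen, and C9-C2 is drawn as a triple bond. The sulfur of the methylthio group is a different atom from S1 and has no label.

The product, `CS[c:9]1[cH:2][s:1][n:8][c:4]1-c1ccc(Cl)cc1`, has a five-membered ring and no formal charges. Going round that ring by the labels, S1 is bonded to N8, N8 to C4, C4 to C9, C9 to C2, and C2 back to S1. Two bonds form, C4-C9 and S1-C2. The drawing therefore puts the aryl ring and the methylthio group on neighbouring ring carbons, and the hydrogen on the carbon bonded to S1.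

The step drawn here, read from left to right, is a 1,3-dipolar cycloaddition of a nitrile sulfide to an alkyne.

Now for what the calculation adds. For the numbers, what follows is electronic energy at B3LYP-D3(BJ)/def2-SVP in the gas phase wherever nothing else is named, with each barrier counted from the complex of the two partners. Bond orders are Wiberg bond orders in the IAO basis. The path has a single stage.

Take C4-C9 and S1-C2 as the bonds to watch: 2% into the stretch of the path in which the bonds change, the electronic energy at B3LYP-D3(BJ)/def2-SVP in the gas phase stands at 9.2 kcal/mol above the complex of the two partners; C4-C9 is 2.73 Å long (bond order 0.05), S1-C2 is 2.85 Å long (0.09).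

Where on the path does the transition state lie? The transition state comes at 27% of the stretch of the path in which the bonds change, and judged by how far the bond changes have come, the transition state is early.

How high does it stand? The calculation finds a barrier of 13.4 kcal/mol in electronic energy above the complex of the two partners at B3LYP-D3(BJ)/def2-SVP in the gas phase. Beside it stands a barrier of 15.4 kcal/mol in electronic energy above the complex of the two partners at ωB97M-V/def2-TZVP//B3LYP-D3(BJ)/def2-SVP in the gas phase.

Back to C4-C9 and S1-C2: 49% into the stretch of the path in which the bonds change, the electronic energy at B3LYP-D3(BJ)/def2-SVP in the gas phase stands at 4.0 kcal/mol above the complex of the two partners; C4-C9 is 2.04 Å long (bond order 0.57), S1-C2 is 2.42 Å long (0.59).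

The point at 49% of that stretch is not the path's end: its energy stands 75.7 kcal/mol above the minimum at the product end of the path. The step has a reaction energy in electronic energy between the minima at the two ends of the path at B3LYP-D3(BJ)/def2-SVP in the gas phase that comes to -71.7 kcal/mol.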